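Which bonds change when methanimine meets the alkene in `N=[CH2:8].C=[C:2](C)[N:6](N)N>>C=[CH:2]C.[H]/N=[CH:8]\[N:6](N)N`, and what margin does the barrier of a further step of this class call for?

The ring of the reacting atoms at the saddle point holds four atoms, in the order C2, H8, C8, N6. Sorted by what happens to the bonds, this step stands with steps that start from two molecules, from a public data set, recomputed at one level, in which likewise a carbon-hydrogen bond forms, a carbon-nitrogen bond forms, a carbon-hydrogen bond breaks and a carbon-nitrogen bond breaks. The sorting looks at the changing bonds and at which of them share an atom, at nothing beyond in the molecules; the members hold up to 9 non-hydrogen atoms.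

Methanimine, `[CH2:8]=N`, has C8 doubly bonded to a nitrogen that bears one hydrogen, and C8 carries two hydrogens, of which one is H8. The other reactant, `C=[C:2](C)[N:6](N)N`, has C2 doubly bonded to a methylene end; C2 also carries a methyl group and N6, and it bears no hydrogen. N6 has three neighbours, C2 and the nitrogens of two amino groups, and it bears no hydrogen either. Both molecules are drawn uncharged. In the step, C8-H8 breaks and N6-C2 breaks. C2-H8 forms and N6-C8 forms. One product is propene, `C=[CH:2]C`, in which C2 now bears the former H8 where it bore N6. The other is `[H]/N=[CH:8]\[N:6](N)N`, in which C8 now bears N6 with its two amino groups where it bore H8, beside its remaining hydrogen and its double bond to nitrogen.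

Measured from the separated molecules, the two barriers share one level, B3LYP-D3(BJ)/def2-SVP, which also gave geometries and harmonic frequencies; each gas counts as ideal, 1 atm, 298.15 K; in this class two molecules meet at the saddle point. The Gibbs free energy of activation is the electronic barrier plus the changes in zero-point energy and thermal enthalpy, plus the entropy term, which is minus the temperature times the change in entropy. In electronic energy the barrier is 73.2 kcal/mol, in free energy 83.9 kcal/mol: this step's correction comes to +10.7 kcal/mol. Two molecules become one unit at the saddle point, so free motion turns into vibration: the entropy term alone comes to +13.4 kcal/mol. The class is counted over 60 steps: their median correction is +11.3 kcal/mol, and four in five of them fall between +8.1 kcal/mol and +12.3 kcal/mol; the step told here lies inside that range. To estimate a further step of this class, add 11.3 kcal/mol to its electronic barrier and expect to be within 3.2 kcal/mol, as for at least four in five counted steps. Here: 84.5 kcal/mol by the sum, 83.9 kcal/mol by the calculation: 0.6 kcal/mol apart, inside the margin.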